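A six-membered ring and a five-membered ring are fused here through a shared carbon-nitrogen bond, whose nitrogen is the bridgehead, and a benzene ring hangs from the five-membered ring by a single bond: `c1([CH2:7]N[c:6]2n3cc(C)ccc3[n:8][c:9]2-[c:2]2[c:5]([Cl:3])ccc[cH:4]2)ccccc1`. The six-membered ring bears one methyl group, on the ring carbon one atom removed from the bridgehead nitrogen. Going round the five-membered ring from that nitrogen, one meets C6, C9, N8 and the fusion carbon. C6 carries a secondary amine nitrogen, and this nitrogen leads to a benzyl group, with H7 as one of the two hydrogens on its methylene carbon. C9 is bonded to C2 of the benzene ring, and C2 is in turn bonded to C4 and C5. The chlorine Cl3 sits on C5, and H4 sits on C4. The bond C2-C9 is the axis of this case, and the chlorophenyl ring turns about it relative to the fused pair.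

What happens here is the passage of two joined aromatic rings through one plane. The three points of the path are treated in turn below. A neural network potential named OrbMol v2 provided both geometries and energies. Two edges of the molecule come into view once the axis is read. Of the four atoms beside the axis, C4 bears a hydrogen, C5 bears a chlorine, N8 is bare and C6 bears a nitrogen substituent. In the flat form C5 lines up with N8, and C4 with C6.

The drawing gives connectivity alone and leaves several questions open. How far from one plane do the two rings sit at rest, and how far into it do they go at the top of the path? How near does the chlorine come to the bare ring nitrogen, and how near do the hydrogens on the other edge come? Do the axis or the angle at C2 give way? What does the passage cost, and do its two ends lie at one energy?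

Shape comes first. The angle between the two ring planes goes from about 70° in the first minimum to 10° in the transition state and to about 55° in the second minimum. At the transition state the torsion angle C5-C2-C9-C6 comes to 170°. Where C5 passes N8, the nearest approach is Cl3···N8 at 2.91 Å. On the edge where C4 faces C6, the closest contact at the transition state is H4···H7 at 2.16 Å. The angle C5-C2-C9 is 122° in the first minimum, 125° in the transition state and 124° in the second minimum. C2-C9 stands at 1.48 Å in the transition structure, against 1.48 Å in the first minimum and 1.47 Å in the second minimum. The potential approximates ωB97M-V/def2-TZVPD. The energies now follow. Values are gas-phase electronic energy, measured from the starting form, unless noted. The path presents a barrier of 4.9 kcal/mol in electronic energy, alongside a free energy barrier of 6.1 kcal/mol at 298 K (Grimme's treatment of low modes). The path was followed from one initial conformer. The end minus the start comes to 0.1 kcal/mol in electronic energy, and the two count as level. In free energy at 298 K, end minus start is 0.0 kcal/mol. Only this passage was computed, not the one that brings C5 past C6.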